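`F/[CH:2]=[CH:4]/[CH:7]=[CH2:3].CC(C)[CH:1]=[O:8]`

I start with the bonds. C3-C1 forms. C2-O8 forms. Those are the two new bonds, and they join the diene `F/[CH:2]=[CH:4]/[CH:7]=[CH2:3]` to the aldehyde `CC(C)[CH:1]=[O:8]`. Inside the diene, C3-C7 drops to a single bond and C4-C2 drops to a single bond. Between them, C7-C4 rises to a double bond. In the aldehyde, C1-O8 drops to a single bond. The fluorine stays on C2 and the isopropyl group stays on C1. I write down the product, `CC(C)[C@@H:1]1[CH2:3][CH:7]=[CH:4][C@H:2](F)[O:8]1`. It is a six-membered ring holding one oxygen.

At the saddle point the reacting atoms form a ring of six, and the approach is endo. That part I can read off. Now the open questions. How high is the barrier? And which number do I mean when I say that? One saddle point, several correct answers. I need a convention before I quote anything.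

Here it is: the level is ωB97M-V/def2-TZVP//B3LYP-D3(BJ)/def2-SVP in the gas phase and the energies are given in electronic energy, unless something else is named; a barrier is counted from the separated molecules.

I begin with the bare climb. For this step the calculation finds a barrier of 22.9 kcal/mol in electronic energy above the separated molecules at ωB97M-V/def2-TZVP//B3LYP-D3(BJ)/def2-SVP in the gas phase. That is my reference.

Next I let the nuclei vibrate. With that correction I get a barrier of 25.2 kcal/mol in electronic energy with zero-point energy above the separated molecules at ωB97M-V/def2-TZVP//B3LYP-D3(BJ)/def2-SVP in the gas phase. As a shift, going from electronic energy to electronic energy with zero-point energy at B3LYP-D3(BJ)/def2-SVP in the gas phase raises the barrier, counted from the separated molecules, by 2.3 kcal/mol.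

Now the thermal terms, still without any entropy term. The computed value is a barrier of 24.0 kcal/mol in enthalpy above the separated molecules at ωB97M-V/def2-TZVP//B3LYP-D3(BJ)/def2-SVP in the gas phase.

Then the step that matters when two molecules become one saddle point. What does the free energy do to the number? In the frequency calculation, going from electronic energy to free energy (harmonic, 1 atm) at B3LYP-D3(BJ)/def2-SVP in the gas phase raises the barrier, counted from the separated molecules, by 15.8 kcal/mol. The result is a barrier of 38.7 kcal/mol in free energy (harmonic, 1 atm) above the separated molecules at ωB97M-V/def2-TZVP//B3LYP-D3(BJ)/def2-SVP in the gas phase.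

That figure treats every mode as harmonic. What if the low modes are handled after Grimme? Then I have a barrier of 39.2 kcal/mol in free energy (low modes after Grimme, 1 atm) above the separated molecules at ωB97M-V/def2-TZVP//B3LYP-D3(BJ)/def2-SVP in the gas phase.

One choice is left, the standard state. The standard state of a free energy for dissolved species is a concentration of one mole per litre, where a gas is referred to a pressure of one atmosphere. I change the reference and keep the harmonic treatment. This puts the step at a barrier of 36.8 kcal/mol in free energy (harmonic, 1 M) above the separated molecules at ωB97M-V/def2-TZVP//B3LYP-D3(BJ)/def2-SVP in the gas phase. Finally I combine both choices, and the same saddle point carries a barrier of 37.3 kcal/mol in free energy (low modes after Grimme, 1 M) above the separated molecules at ωB97M-V/def2-TZVP//B3LYP-D3(BJ)/def2-SVP in the gas phase.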